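Could you walk me through this step, `CC(C)/[CH:2]=[S+:6]/[O-:9].C[C:7](c1ccco1)=[CH2:8]>>CC(C)[C@H:2]1[S:6][O:9][CH2:8][C@@:7]1(C)c1ccco1`, from the two partners to the ring?

Gladly, and we start with the ring of five atoms in which the bonds change: C2, S6 and O9 come from `CC(C)/[CH:2]=[S+:6]/[O-:9]`, while C7 and C8 come from `[CH2:8]=[C:7](C)c1ccco1`. Take the sulfur partner as drawn. C2 carries one hydrogen and an isopropyl group, and it is double-bonded to S6. S6 holds the positive formal charge and is bonded to O9, which holds the negative one. Now the alkene partner. C7 carries a methyl group and a furyl group, and it is double-bonded to C8, a methylene end.

The step drawn here, read from left to right, is a 1,3-dipolar cycloaddition of a sulfine (a thiocarbonyl oxide) to an alkene.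

Compare the two sides of the drawing. Two bonds form, C2-C7 and O9-C8, and these close the ring. C2-S6 drops to a single bond, and C7-C8 drops to a single bond. S6-O9 is drawn as a single bond on both sides. In the drawn product, the sulfur and the oxygen stand next to each other in the ring, and neither carries a formal charge. C2 now holds the hydrogen, the isopropyl group, S6 and C7, while C7 holds the methyl group, the furyl group, C2 and C8. The transition state has the exo shape, with the methyl group as the reference.

Two conventions are needed for the path. Energies are given in electronic energy at B3LYP-D3(BJ)/def2-SVP in the gas phase, unless something else is named, and a barrier is counted from the complex of the two partners. The bond orders are of Wiberg's kind, in the IAO basis.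

With your eye on C2-C7 and O9-C8, you find that at 24% of the stretch of the path in which the bonds change the electronic energy at B3LYP-D3(BJ)/def2-SVP in the gas phase is 11.9 kcal/mol above the complex of the two partners, with C2-C7 at 2.62 Å (bond order 0.10), O9-C8 at 2.25 Å (0.17).

Where does the transition state lie? The transition state comes at 48% of the stretch of the path in which the bonds change.

And how far have the bond changes come there? Judged by how far the bond changes have come, the transition state is early.

How high is that transition state? The calculation finds a barrier of 17.3 kcal/mol in electronic energy above the complex of the two partners at B3LYP-D3(BJ)/def2-SVP in the gas phase, and beside it stands a barrier of 25.8 kcal/mol in electronic energy above the complex of the two partners at ωB97M-V/def2-TZVP//B3LYP-D3(BJ)/def2-SVP in the gas phase.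

The path runs in one stage.

Now look at C2-C7 and O9-C8 once more, where the stretch of bond change closes: at 100% of the stretch of the path in which the bonds change the electronic energy at B3LYP-D3(BJ)/def2-SVP in the gas phase is 16.3 kcal/mol below the complex of the two partners, with C2-C7 at 1.76 Å (bond order 0.87), O9-C8 at 1.44 Å (0.95).

The point at 100% of that stretch is not the path's end: its energy stands 9.4 kcal/mol above the minimum at the product end of the path. The step has a -25.7 kcal/mol reaction energy in electronic energy between the minima at the two ends of the path at B3LYP-D3(BJ)/def2-SVP in the gas phase. A basis as small as def2-SVP describes oxidised sulfur poorly. On the same geometries the more reliable ωB97M-V/def2-TZVP gives this step a reaction energy of -22.7 kcal/mol.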